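The bonds to be made and broken are four, and the reaction as drawn is `C1CC1[NH2+:4][BH3-:6].FC[CH:7]=[O:5]>>C1CC1[NH:4][BH2:6].FC[CH2:7][OH:5]`. The first molecule is cyclopropylamine borane, in which nitrogen N4 is bonded to boron B6. As drawn, N4 bears a formal positive charge and two hydrogens, H4 among them, and B6 bears a formal negative charge and three hydrogens, H6 among them. The amine carries a cyclopropyl group, a ring of three carbon atoms. The second molecule is fluoroacetaldehyde, whose formyl carbon C7 is double-bonded to O5 and carries one hydrogen and a fluoromethyl group. H4-N4 breaks and H4-O5 forms, and B6-H6 breaks and H6-C7 forms. C7-O5 drops to a single bond. In the products, O5 now bears the former H4 and C7 bears the former H6, giving fluoroethanol, and N4 and B6, each short of one hydrogen, stand without formal charges in a neutral aminoborane.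

A card (a summary in numbers, counted over reactions of one class) of this reaction's class rests on 41 reactions that we have computed ourselves; each is, as drawn, a transfer of two hydrogens from an amine borane to a carbonyl group; all of them pair ammonia borane with an aldehyde whose formyl group stands on a saturated carbon, or a ketone, or an amine borane with formaldehyde, an aldehyde whose formyl group stands on a saturated carbon, or a ketone; in all they have 8 to 11 non-hydrogen atoms. Energies are electronic energies at ωB97M-V/def2-TZVP//B3LYP-D3(BJ)/def2-SVP in the gas phase; a barrier counts from the separated molecules. The card's barriers: median 3.4 kcal/mol; eight in ten from 1.3 kcal/mol to 7.8 kcal/mol. With each member left out in turn, the median of the others misses its barrier by 2.3 kcal/mol on the mean and comes within two kcal/mol for 46% of them. Made without this reaction, the estimate is 3.6 kcal/mol. Calculated, this reaction's barrier is 1.9 kcal/mol. Against the card's middle eight tenths this barrier lies inside the span. The estimate missed by 1.7 kcal/mol, too high; that is smaller than the card's mean error of 2.3 kcal/mol. At the saddle point, eight of ten of the card's reactions show H4-O5 at 1.31 Å to 1.44 Å; estimate 1.38 Å, calculation 1.43 Å; eight of ten of the card's reactions show H6-C7 at 1.37 Å to 1.42 Å; estimate 1.40 Å, calculation 1.40 Å; eight of ten of the card's reactions show H4-N4 at 1.11 Å to 1.18 Å; estimate 1.14 Å, calculation 1.12 Å; eight of ten of the card's reactions show B6-H6 at 1.35 Å to 1.38 Å; estimate 1.36 Å, calculation 1.36 Å.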